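`[Cl:2][C:6][Cl:5].CC(C)[C:8]#[CH:3]`

Two new bonds have to be made, C6-C3 and C6-C8, and C3-C8 drops to a double bond: `[Cl:2][C:6][Cl:5].CC(C)[C:8]#[CH:3]>>CC(C)[C:8]1=[CH:3][C@:6]1([Cl:2])[Cl:5]`. As drawn, from left to right, this step is an addition of a singlet carbene to an alkyne (a cyclopropene forms). The left side has two molecules. One is dichlorocarbene, whose carbon C6 carries Cl2 and Cl5 and has no other neighbour. The other is an alkyne with a terminal triple bond between C3 and C8. C3 is the end of the chain and bears one hydrogen. C8 bears an isopropyl group, a carbon with two methyl groups and one hydrogen. The right side has one molecule, a cyclopropene whose ring holds three carbons. In this product C6 has four neighbours: C3, C8, Cl2 and Cl5. The isopropyl group stands on the ring at C8 and the hydrogen at C3, one on each end of the ring double bond. The energies are electronic, in the gas phase; reaction energies are differences between the separate, relaxed molecules of the two sides; both levels are run on one set of geometries, from B3LYP-D3(BJ)/def2-SVP. This step's reaction energy is -67.4 kcal/mol at B3LYP/def2-SVP and -73.5 kcal/mol at B3LYP-D3(BJ)/def2-SVP: a shift of -6.1 kcal/mol. Over 239 counted steps of this class, the same change of level shifts the reaction energy by -4.7 kcal/mol in the median, by -7.8 kcal/mol to -3.3 kcal/mol in eight of ten; among those counted, this step lies inside that span. On a further step of the class, the reaction energy at B3LYP-D3(BJ)/def2-SVP is estimated as the one at B3LYP/def2-SVP less 4.7 kcal/mol, with a margin of 3.1 kcal/mol, that span's farthest reach from its median; what the margin covers is the shift's spread among the counted steps, not the error of either level. Worked on this step, -67.4 kcal/mol less 4.7 kcal/mol makes -72.1 kcal/mol; the value computed at B3LYP-D3(BJ)/def2-SVP is -73.5 kcal/mol, a gap of 1.4 kcal/mol, inside the margin.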